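`Brc1ccc([CH2:7][OH:8])cc1.CC(C)[CH:3]=[O:6]`

Where along its path does the saddle point of this step lie, and where does that stand among the steps of its class? On the left of the arrow, C7 is a benzylic carbon: it carries the hydroxyl oxygen O8, the hydrogen H7, another hydrogen and a benzene ring. That ring bears a bromine atom para to C7, on the ring carbon opposite the one joined to C7. O8 carries H8. In the other molecule, C3 is the carbonyl carbon: it is double-bonded to O6 and carries one hydrogen and an isopropyl group. O6 is bonded to C3 alone. The neighbours of the two carbons differ: C7 is joined to a carbon of the benzene ring, and C3 is joined to the carbon of the isopropyl group that holds two methyl groups.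

The reaction as drawn is `Brc1ccc([CH2:7][OH:8])cc1.CC(C)[CH:3]=[O:6]>>Brc1ccc([CH:7]=[O:8])cc1.CC(C)[CH2:3][OH:6]`. As drawn, from left to right, this step is an uncatalysed transfer of two hydrogens from an alcohol to a carbonyl group.

The alcohol `[OH:8][CH2:7]c1ccc(Br)cc1` becomes the aldehyde `[O:8]=[CH:7]c1ccc(Br)cc1`, and the aldehyde `CC(C)[CH:3]=[O:6]` becomes the alcohol `CC(C)[CH2:3][OH:6]`. Two bonds form, H7-C3 and H8-O6, and two bonds break, H7-C7 and O8-H8. H7 passes from the carbon C7 to the carbon C3, and H8 passes from the oxygen O8 to the oxygen O6. C7-O8 rises to a double bond, and C3-O6 drops to a single bond. The groups stay where they are: the bromine-bearing ring stays on C7, and the isopropyl group stays on C3. C7 keeps its other hydrogen and C3 keeps its own, which leaves one hydrogen on C7 and two on C3, H7 among them. O8 ends with no hydrogen, and O6 ends with one, the former H8. Each side of the arrow holds one alcohol and one aldehyde: C7 is the alcohol carbon on the left and the aldehyde carbon on the right, and C3 is the aldehyde carbon on the left and the alcohol carbon on the right.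

Energies are electronic, at B3LYP-D3(BJ)/def2-SVP in the gas phase, counted from the complex of the two partners; how far a bond has come means the share made of its change in Wiberg bond order between the path's two ends. 28.8 kcal/mol up to the saddle point, 0.0 kcal/mol from end to end of the path. At the saddle point H7-C3 measures 1.35 Å (bond order 0.46), H8-O6 measures 1.21 Å (bond order 0.41), H7-C7 measures 1.35 Å (bond order 0.46) and O8-H8 measures 1.17 Å (bond order 0.46). At the saddle point the four forming and breaking bonds have come 47% of their way on the mean; its class, 40 steps computed alike, has a median of 51%, with eight of ten from 47% to 54%: this step lies at the lower edge of that span, within a point of its end. These steps split at their median reaction energy, +5.8 kcal/mol: the less uphill half has its saddle points at a median of 50%, the other half at 53%: in this class the bonds have come less far at the saddle points of the less uphill steps; this step is of the less uphill half. From class to class: of the 116 classes computed alike, the third whose median reaction energies are the most downhill (-107.7 kcal/mol to -31.9 kcal/mol) has its classes' saddle points at a median of 27%, the middle third 40%, the third at the uphill end (-6.0 kcal/mol to +37.8 kcal/mol) 51%; this step's class, at +5.8 kcal/mol, is of the last third; for related steps textbooks know this direction, the more downhill the earlier the saddle point, as the Hammond postulate. Eight of ten or more of the steps of this step's class keep within 4 points of its median; allow for as much on a next step of the class; less far the less uphill that next step is.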